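`[H]/N=[C:7](/N)[N+:8](O)(C=C)[O-:6]`

The bond C7-O6 forms and the bond N8-C7 breaks in the same step that turns `[H]/N=[C:7](/N)[N+:8](O)(C=C)[O-:6]` into `[H]/N=[C:7](/N)[O:6][N:8](O)C=C`. In the starting structure the amidine carbon C7 is attached to N8, a nitrogen drawn with a positive formal charge that also carries a hydroxyl group, a vinyl group and the negatively charged oxygen O6. In the product C7 is attached to O6, and O6 bridges C7 and N8, both atoms now drawn neutral. The carbon thus moves from the nitrogen to the neighbouring oxygen, and the reacting atoms C7, N8 and O6 form a ring of three atoms at the transition state. How high is the barrier of such a shift, and what does that height mean in time? As to the convention, what follows is free energy (low modes after Grimme, 1 M) at ωB97M-V/def2-TZVP on geometries from B3LYP-D3(BJ)/def2-SVP in the gas phase wherever nothing else is named, with each barrier counted from the minimum at the reactant end of the path. The computed path has a 26.9 kcal/mol barrier in free energy (low modes after Grimme, 1 M) above the minimum at the reactant end of the path at ωB97M-V/def2-TZVP//B3LYP-D3(BJ)/def2-SVP in the gas phase. A rate constant here is what transition state theory gives for a free-energy barrier at one temperature, for the gas phase. A half-life is the time after which half of the starting molecules are left at that rate constant. For this step the theory gives an Eyring rate constant of 1.2 x 10^-7 s-1 at 298.15 K (25 °C), from the free energy (low modes after Grimme, 1 M) barrier carried to that temperature, which yields a half-life of 67.8 d at 298.15 K (25 °C), from the free energy (low modes after Grimme, 1 M) barrier carried to that temperature. Such a time is measured in months. Next come an Eyring rate constant of 1.2 x 10^-4 s-1 at 353 K (80 °C), from the free energy (low modes after Grimme, 1 M) barrier carried to that temperature and a half-life of 98.3 min at 353 K (80 °C), from the free energy (low modes after Grimme, 1 M) barrier carried to that temperature. That is a part of a working day. The third pair is an Eyring rate constant of 5.4 x 10^-3 s-1 at 393 K (120 °C), from the free energy (low modes after Grimme, 1 M) barrier carried to that temperature and a half-life of 2.1 min at 393 K (120 °C), from the free energy (low modes after Grimme, 1 M) barrier carried to that temperature. That is a matter of minutes. Between these points lies a temperature of 85 °C at which the half-life comes to one hour. All these times rest on one computed barrier and carry its uncertainty.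
None of these times is sharper than the barrier behind it, and a barrier at this level may be off by 3 to 5 kcal/mol, which at room temperature is a factor of about 160 to 4,600 in rate.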